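Which bonds have to be made and broken in `C[C@@:7]1(C2OCCO2)[CH2:8][O:1][C:4]1=O>>C[C:7](C1OCCO1)=[CH2:8].O=[C:4]=[O:1]`, what becomes of C7-C4 and C8-O1, and what does the barrier of this step look like in two kinds of calculation?

The step drawn here, read from left to right, is a loss of carbon dioxide from a beta-lactone ([2+2] cycloreversion to an alkene).

Let us read the bonds off the drawing. The reactant `C[C@@:7]1(C2OCCO2)[CH2:8][O:1][C:4]1=O` holds a four-membered ring of C7, C8, O1 and C4. C4 is the carbonyl carbon of the lactone: it carries a doubly bonded oxygen outside the ring, and its two ring bonds run to O1 and C7. O1 is the ring oxygen, bonded to C4 and C8. C8 is a ring methylene with two hydrogens, bonded to O1 and C7. C7 is a stereocentre as drawn, and its four neighbours are all carbons: C4, C8, a methyl group and one carbon of a five-membered ring. That ring has two oxygens, both bonded to the carbon attached to C7, and a two-carbon bridge links them on the far side. None of its bonds is among those that change.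

Two bonds break, C7-C4 and C8-O1, and they lie opposite each other in the four-membered ring. No bond forms between atoms that were apart in the reactant. The other two ring bonds remain, and each gains order: C7-C8 rises to a double bond, and O1-C4 rises to a double bond.

The alkene `[CH2:8]=[C:7](C)C1OCCO1` has the new double bond C7-C8, with the methyl group and the five-membered ring on C7 and a methylene end at C8. In `O=[C:4]=[O:1]`, C4 bears two double bonds to oxygen, one of them to O1.

The geometries come from B3LYP-D3(BJ)/def2-SVP; the barriers, electronic energies in the gas phase, count from the reactant at its lowest located minimum.

This step's barrier reads 41.7 kcal/mol at B3LYP/def2-SVP and 41.8 kcal/mol at B3LYP-D3(BJ)/def2-SVP, a move by +0.1 kcal/mol.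

For that change the class's median is -0.8 kcal/mol over 167 steps computed alike; eight of ten lie between -1.3 kcal/mol and -0.5 kcal/mol; this step lies over the upper end of that span.

A next step of this class computed alike: its barrier at B3LYP/def2-SVP plus the class's median, give or take 0.5 kcal/mol, is what to expect at B3LYP-D3(BJ)/def2-SVP: it held in eight of ten or more of these steps.

On this step itself 41.7 kcal/mol with the median added gives 40.9 kcal/mol, 0.9 kcal/mol from the 41.8 kcal/mol at B3LYP-D3(BJ)/def2-SVP: outside that allowance; taken as it is, the barrier at B3LYP/def2-SVP misses that at B3LYP-D3(BJ)/def2-SVP by 0.1 kcal/mol; this step is itself among the 167 steps counted.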